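Look at the drawing before anything else: `[CH:5]#[N+:2][S-:1].C[N:4]=[CH2:7]>>C[N:4]1[S:1][N:2]=[CH:5][CH2:7]1`. On the left, C5 carries one hydrogen and a triple bond to N2, and N2 carries S1 at the end of the chain, with a formal positive charge on N2 and a formal negative charge on S1. In the other molecule, N4 carries a methyl group and a double bond to C7, a methylene end. As drawn, from left to right, this step is a 1,3-dipolar cycloaddition of a nitrile sulfide to an imine. This way round is computed here as a rival to the other one; whether partners of these two kinds take it in an experiment is not said here. Partner A is `[CH:5]#[N+:2][S-:1]`, which bears S1, N2 and C5, and partner B is `[CH2:7]=[N:4]C`, which bears N4 and C7.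

What must change? Two bonds form, C5-C7 and S1-N4, and the product holds a five-membered ring. C7-N4 drops to a single bond. C5-N2, triple on the left, is double on the right. None of this tells us how the saddle point looks, so each matter has to be asked in turn.

How far apart do the atoms of each new bond stand there? The optimised structure has C5-C7 at 2.10 Å and S1-N4 at 2.66 Å at the transition state. For comparison, the finished ring has C5-C7 measuring 1.53 Å at the product end of the path and S1-N4 measuring 1.75 Å.

Distance is one scale and bond order another. The bond orders are of Wiberg's kind, in the IAO basis and the charges are IAO charges, at B3LYP-D3(BJ)/def2-SVP. How far has each new bond come? The saddle point carries a C5-C7 bond order of 0.37 at the transition state and an S1-N4 bond order of 0.26. As progress, C5-C7 has made 37% of its change in bond order, and S1-N4 has made 28% of its change in bond order. And the two multiple bonds already present? The same structure shows a C5-N2 bond order of 2.14 and a C7-N4 bond order of 1.63.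

Where does this point lie between the two ends? The two forming bonds have made 32% of their change in bond order on average, and the transition state is early. Is there an intermediate on the way? The path has a single stage.

Which partner gives electrons? In the calculation, partner A has given up 0.06 e of charge at the transition state, and partner B has taken up 0.06 e of charge at the transition state. Within partner A, the atom to watch is the sulfur, with S1 with a charge of -0.06 e at the reactant end of the path and S1 with a charge of 0.12 e at the transition state.

What does it cost to bend each partner into shape? Energies now need a convention: unless something else is named, an energy here is a free energy (low modes after Grimme, 1 atm) at ωB97M-V/def2-TZVP on geometries from B3LYP-D3(BJ)/def2-SVP in the gas phase, and a barrier is counted from the separated molecules. The electronic distortion energy of partner B at B3LYP-D3(BJ)/def2-SVP in the gas phase, 6.7 kcal/mol, is smaller than that of partner A, 17.1 kcal/mol. Against that cost stands the attraction between the bent partners: the 17.1 kcal/mol of electronic energy to distort partner A, the 6.7 kcal/mol of electronic energy to distort partner B and the electronic interaction energy of -13.8 kcal/mol between them add up to the barrier of 10.0 kcal/mol in electronic energy above the separated molecules at B3LYP-D3(BJ)/def2-SVP in the gas phase.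

How high is the barrier that counts for the step as a whole? The computed answer is a 27.6 kcal/mol barrier in free energy (low modes after Grimme, 1 atm) above the separated molecules at ωB97M-V/def2-TZVP//B3LYP-D3(BJ)/def2-SVP in the gas phase. And where does the step end? The ring lies at a -24.5 kcal/mol reaction energy in free energy (low modes after Grimme, 1 atm) between the separate, relaxed molecules of the two sides at ωB97M-V/def2-TZVP//B3LYP-D3(BJ)/def2-SVP in the gas phase.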